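What does the barrier of this diazo ketone step come to in two kinds of calculation, and what do I allow for on a next step of its class?

Let us begin with the groups at the reacting atoms, reading them off the drawing: `COc1ccccc1C[CH2:3][C:9](=O)[CH:7]=[N+:5]=[N-:2]>>COc1ccccc1C[CH2:3][CH:7]=[C:9]=O.[N:5]#[N:2]`. The step drawn here, read from left to right, is a Wolff rearrangement.

The reactant carries a six-membered benzene ring with a methoxy group on one ring carbon and a chain on the neighbouring ring carbon. That chain starts with a benzylic methylene group, which is joined to C3, a further methylene carbon. C3 is bonded to the carbonyl carbon C9. C9 bears a doubly bonded oxygen and has C7 as its other neighbour. C7 carries one hydrogen and the diazo group, in which N5 is the inner nitrogen, with the formal plus charge, and N2 is the terminal nitrogen, with the formal minus charge. As drawn, C7 is double-bonded to N5, and N5 is double-bonded to N2.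

Now the changes. C3-C9 breaks, C7-N5 breaks, and C3-C7 forms, so the methylene carbon C3 leaves C9 and ends up on C7. In the same step, C9-C7 rises to a double bond and N5-N2 rises to a triple bond. No bond of the benzene ring or of the methoxy group is among those that change.

On the right stands a ketene, `COc1ccccc1C[CH2:3][CH:7]=[C:9]=O`: C7 now bears C3, its hydrogen and a double bond to C9, and C9 bears two double bonds, one to C7 and one to oxygen. N5 and N2 depart as dinitrogen, `N#N`.

Geometries from B3LYP-D3(BJ)/def2-SVP; on them electronic energies in the gas phase, barriers from the reactant at its lowest located minimum. This step's barrier reads 44.6 kcal/mol at B3LYP-D3(BJ)/def2-SVP and 39.2 kcal/mol at B3LYP-D3(BJ)/def2-TZVP, a move by -5.4 kcal/mol. Its class, 101 steps computed alike, has a median of -5.7 kcal/mol for that change, with eight of ten from -6.2 kcal/mol to -4.9 kcal/mol: this step lies inside that span. The barrier at B3LYP-D3(BJ)/def2-SVP with the class's median added came within 0.8 kcal/mol of the barrier at B3LYP-D3(BJ)/def2-TZVP in eight of ten or more of these steps: allow for as much on a next step of the class. For this step too the sum came within the allowance: 38.9 kcal/mol, 0.3 kcal/mol from its barrier at B3LYP-D3(BJ)/def2-TZVP; with nothing added the two barriers lie 5.4 kcal/mol apart; this step is one of the 101 steps counted.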